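Notes for later, so I can redo this one in my head. The forecaster had the drawn structures, the bonds that change, the level and the medium to work from. It had no energy, no length and no bond order from the calculation.

The step as drawn: `C[c:1]1[cH:6][cH:3]c(=O)o[cH:9]1.c1ccc([C:5]#[CH:8])nc1>>C[C:1]1=[CH:6][C@H:3]2C(=O)O[C@@H:9]1[CH:8]=[C:5]2c1ccccn1`. As drawn, from left to right, this step is a Diels-Alder reaction of a 2-pyrone with an alkyne. Partner A is `C[c:1]1[cH:6][cH:3]c(=O)o[cH:9]1`, which bears C1, C3, C6 and C9, and partner B is `[CH:8]#[C:5]c1ccccn1`, which bears C5 and C8.

Reading the drawing: C1 carries the methyl group, C9 is bonded to the ring oxygen, C3 is bonded to the carbonyl carbon, and C6 links C3 to C1. On partner B, C5 carries the pyridine ring and C8 is the terminal carbon of the alkyne. Two bonds form, C3-C5 and C9-C8, so both alkyne carbons end up tied to partner A. C3-C6 and C1-C9 drop to single bonds, C6-C1 rises to a double bond, and C5-C8 ends as a double bond.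

Now the reasoning from the structures alone. The forecaster reasoned that the ring oxygen and the carbonyl pulled electron density out of partner A. It thought the methyl group on C1 would give only weak compensation. It reasoned that the pyridine ring left partner B somewhat electron-poor as well. The forecaster concluded that two such partners would match poorly. It argued that an alkyne also lacked the flexibility of an alkene to relax on the way up. Both points should push the barrier up, the forecaster judged.

The forecaster expected the two forming bonds to be unequal. It reasoned that C9 carried the largest coefficient in the frontier orbital of the four-carbon array and that C8 was the unsubstituted alkyne end. C9-C8 should therefore be the shorter of the two at the transition state. The forecaster expected C3-C5 to lag, with C5 carrying the pyridine ring. It pictured both bonds as partly formed and the ring carbons as partly pyramidalized, and it expected the transition state to sit midway along the path.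

Now the calculation. The level is ωB97M-V/def2-TZVP//B3LYP-D3(BJ)/def2-SVP in the gas phase and the energies are given in electronic energy, unless something else is named; a barrier is counted from the complex of the two partners. The path has a single stage.

Start with the cost of reaching the saddle point, split by partner. The 20.4 kcal/mol of electronic energy to distort partner A, the 11.5 kcal/mol of electronic energy to distort partner B and the electronic interaction energy of -16.6 kcal/mol between them add up to the barrier of 15.3 kcal/mol in electronic energy above the separated molecules at B3LYP-D3(BJ)/def2-SVP in the gas phase. The next figure is the height of the step. The step has a barrier of 29.4 kcal/mol in electronic energy above the complex of the two partners at ωB97M-V/def2-TZVP//B3LYP-D3(BJ)/def2-SVP in the gas phase. The blind forecast of 27.0 kcal/mol for the barrier in electronic energy above the complex of the two partners at ωB97M-V/def2-TZVP//B3LYP-D3(BJ)/def2-SVP in the gas phase lies 2.4 kcal/mol under the calculated value.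

Past the saddle point comes a reaction energy of -35.5 kcal/mol in electronic energy between the minima at the two ends of the path at ωB97M-V/def2-TZVP//B3LYP-D3(BJ)/def2-SVP in the gas phase.

Back to the geometry of the saddle point, one bond at a time. The optimised structure has C3-C5 at 2.60 Å at the transition state. The forecast of 2.38 Å for C3-C5 is 0.22 Å shorter than the calculated value. The partner bond, at the other end of the alkyne, stands at C9-C8 at 1.98 Å. The forecast of 2.15 Å for C9-C8 is 0.17 Å longer than the calculated value. For scale, the product has C3-C5 at 1.53 Å at the product end of the path and C9-C8 at 1.52 Å.

How far has the electronic reorganisation come? Bond orders are Wiberg bond orders in the IAO basis and charges are IAO charges, at B3LYP-D3(BJ)/def2-SVP. The two new bonds stand at C3-C5 with a bond order of 0.19 at the transition state and C9-C8 with a bond order of 0.47. Inside the ring of partner A, the saddle point has C6-C1 with a bond order of 1.40, C3-C6 with a bond order of 1.47 and C1-C9 with a bond order of 1.28. The alkyne unit has C5-C8 with a bond order of 2.39. Between the two molecules, the calculation puts a net charge of 0.01 e on partner A at the transition state and a net charge of -0.01 e on partner B at the transition state.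

Next, the forming bonds as progress along the path. C3-C5 has covered 19% of the way to its product bond order at the transition state, and C9-C8 has covered 46% of the way to its product bond order. Along the path C9-C8 changes before C3-C5. On average the two forming bonds stand at 33% of their change in bond order at the transition state. The blind forecast that the transition state would be central does not hold: the transition state is early.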